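Two sets of groups frame this case. The diazo compound `CC(=O)[C:4](C)=[N+:7]=[N-:6]` bears an acetyl group and a methyl group on C4, the carbon bonded to N7, and N6 is its terminal nitrogen. The alkyne `C[C:3]#[C:9]c1ccco1` bears a methyl group on C3 and a furyl ring on C9, with C3 and C9 joined by the triple bond. The two partners can meet in two orientations, and each closes a ring of five atoms.

Path 1 is drawn as `CC(=O)[C:4](C)=[N+:7]=[N-:6].C[C:3]#[C:9]c1ccco1>>CC(=O)[C@@:4]1(C)[N:7]=[N:6][C:9](c2ccco2)=[C:3]1C`: C4-C3 forms and N6-C9 forms. Its product `CC(=O)[C@@:4]1(C)[N:7]=[N:6][C:9](c2ccco2)=[C:3]1C` carries the furyl ring on C9 next to N6, and the methyl-bearing C3 is bonded to C4. Path 2 is drawn as `CC(=O)[C:4](C)=[N+:7]=[N-:6].C[C:3]#[C:9]c1ccco1>>CC(=O)[C@:4]1(C)[N:7]=[N:6][C:3](C)=[C:9]1c1ccco1`: C4-C9 forms and N6-C3 forms. Its product `CC(=O)[C@:4]1(C)[N:7]=[N:6][C:3](C)=[C:9]1c1ccco1` carries the furyl ring on C9 next to C4, and the methyl-bearing C3 is bonded to N6. In both products C4 holds the acetyl group, the methyl group, N7 and one former alkyne carbon, and C3-C9 is drawn as a double bond in the ring.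

The forecaster reasoned that the acetyl group made the diazo compound electron-poor and the furyl-bearing alkyne moderately electron-rich. The forecaster thought that the furyl ring would polarise the triple bond and make C3 the more nucleophilic carbon. Matching the largest orbital lobes would bond C4 to C3 and N6 to C9. The forecaster argued that path 2 would press the furyl ring against the acetyl group on C4. The forecaster expected that path 1 would have the lower barrier.

Unless something else is named, an energy here is an electronic energy at ωB97M-V/def2-TZVP on geometries from B3LYP-D3(BJ)/def2-SVP in the gas phase and a barrier is counted from the separated molecules. On the two barriers, the blind forecast that path 1 would have the lower barrier does not hold: the barrier in electronic energy above the separated molecules at ωB97M-V/def2-TZVP//B3LYP-D3(BJ)/def2-SVP in the gas phase on path 2, 17.9 kcal/mol, and that on path 1, 17.6 kcal/mol, are about the same.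

Both transition states have the reacting atoms in a ring of five atoms and the carbonyl group on C4 s-trans. How far have the new bonds come at each of them? Here the bond orders are of Wiberg's kind, in the IAO basis, at B3LYP-D3(BJ)/def2-SVP. The structure on path 1 has 2.27 Å for C4-C3 and 2.24 Å for N6-C9 at the transition state of path 1. In terms of bond order, C4-C3 has made 29% of its change in bond order, and N6-C9 has made 26% of its change in bond order. The structure on path 2 has 2.32 Å for C4-C9 and 2.13 Å for N6-C3 at the transition state of path 2. Its bond orders give a parallel account: C4-C9 has made 27% of its change in bond order, and N6-C3 has made 30% of its change in bond order. For the position along the path, the transition state is early in both paths.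

Set side by side, the barrier in electronic energy above the separated molecules at ωB97M-V/def2-TZVP//B3LYP-D3(BJ)/def2-SVP in the gas phase of path 1 and that of path 2 lie 0.3 kcal/mol apart, which counts as about the same. Path 1 and path 2 lie too close to name a winner. Turning to the level of the geometries, the barrier in electronic energy above the separated molecules at B3LYP-D3(BJ)/def2-SVP in the gas phase on path 2, 14.5 kcal/mol, and that on path 1, 14.1 kcal/mol, are about the same. Between the two ring products, the reaction energy in electronic energy between the separate, relaxed molecules of the two sides at ωB97M-V/def2-TZVP//B3LYP-D3(BJ)/def2-SVP in the gas phase on path 1, -51.7 kcal/mol, is higher than that on path 2, -52.9 kcal/mol.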